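In `CC(=O)[N-:7]/[N+:8](C)=[N:6]/C.C[Se][CH:4]=[CH2:2]>>C[Se][C@@H:4]1[N:6](C)[N:8](C)[N:7](C(C)=O)[CH2:2]1`, the bonds to be made are N6-C4 and N7-C2. The step drawn here, read from left to right, is a 1,3-dipolar cycloaddition of an azimine to an alkene. The azimine `C/[N:6]=[N+:8](\C)[N-:7]C(C)=O` is an open chain of three nitrogen atoms, N7, N8 and N6. N7, at one end, carries the formal negative charge and an acetyl group. N8, the middle atom, carries the formal positive charge and a methyl group, and a double bond joins it to N6, which carries a second methyl group. The alkene `[CH2:2]=[CH:4][Se]C` is methyl vinyl selenide, whose double bond joins C4 and C2. C4 bears the methylseleno group and one hydrogen, and C2 is a methylene end. The new bond N6-C4 joins the methyl-bearing end of the chain to the selenium-bearing carbon, and the new bond N7-C2 joins the acetyl-bearing end to the methylene carbon. N6-N8 drops to a single bond, and C4-C2 drops to a single bond. The product `C[Se][C@H:4]1[CH2:2][N:7](C(C)=O)[N:8](C)[N:6]1C` is a saturated five-membered ring of C4, N6, N8, N7 and C2, with no formal charges. C4 is a stereocentre in this ring, drawn with one defined configuration. Electronic energies in the gas phase are used throughout; only the level of the energy changes: the geometries are those of B3LYP-D3(BJ)/def2-SVP; a reaction energy is the difference between the separate, relaxed molecules of the two sides. The reaction energy of this step is -49.2 kcal/mol at B3LYP-D3(BJ)/def2-SVP, -50.2 kcal/mol at ωB97M-V/def2-TZVP; the shift is -1.0 kcal/mol. In this class, with 232 steps counted, the shift has a median of -1.5 kcal/mol, eight of ten from -2.9 kcal/mol to -0.2 kcal/mol; this step, one of those counted, lies inside that span. On a further step of the class, take 1.5 kcal/mol off its reaction energy at B3LYP-D3(BJ)/def2-SVP to estimate the one at ωB97M-V/def2-TZVP, usually to within 1.4 kcal/mol, that span's farthest reach from its median; what the margin covers is the shift's spread among the counted steps, not the error of either level. This step by the rule: -49.2 kcal/mol less 1.5 kcal/mol comes to -50.7 kcal/mol; the calculation at ωB97M-V/def2-TZVP has -50.2 kcal/mol, 0.5 kcal/mol away, inside the margin.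

How often such an estimate holds was counted on some computed cases of the class; for further cases it may hold less often.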